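`c1cc([C@:9]23[CH:8]=[CH:6][C@H:7]([CH:11]=[CH:10]2)[CH2:2][CH2:1]3)ccn1`

C9-C1 and C7-C2 are the bonds to watch in `c1cc([C@:9]23[CH:8]=[CH:6][C@H:7]([CH:11]=[CH:10]2)[CH2:2][CH2:1]3)ccn1>>c1cc(-[c:9]2[cH:8][cH:6][cH:7][cH:11][cH:10]2)ccn1.[CH2:2]=[CH2:1]`. The step drawn here, read from left to right, is a retro-Diels-Alder loss of an alkene from a bicyclooctadiene to an arene.

What is the starting molecule? It is a cage of eight carbon atoms. C9 and C7 are its two bridgeheads, and three two-carbon bridges link them. One bridge is C8 and C6, joined by a double bond, with C8 on C9 and C6 on C7. The second is C10 and C11, also joined by a double bond, with C10 on C9 and C11 on C7. The third is the saturated pair C1 and C2, with C1 on C9 and C2 on C7.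

What sits at the reacting atoms? C9 bears a pyridine ring, attached through the ring carbon opposite the nitrogen. C7 bears one hydrogen. C8, C6, C10 and C11 bear one hydrogen each, and C1 and C2 bear two each. No bond inside the pyridine ring is on the list of changes.

Which bonds change, and how? Two bonds break: C9-C1 and C7-C2. No bond forms between atoms that were apart in the cage. C2-C1 rises to a double bond. C9-C8, C9-C10, C6-C7 and C7-C11 gain double-bond character. C8-C6 and C11-C10, the two drawn double bonds, become bonds of the new ring.

What is new in the products? C9, C8, C6, C7, C11 and C10 now form a six-membered arene ring, and C9 links it to the pyridine ring. C1 and C2 leave as a separate molecule of ethene.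

Counted from the reactant at its lowest located minimum; in this class one molecule passes through the saddle point; all at B3LYP-D3(BJ)/def2-SVP in the gas phase, the geometries and harmonic frequencies too. Zero-point energy is what a molecule's vibrations keep at absolute zero; a barrier takes in its change from starting point to saddle point. In electronic energy 26.4 kcal/mol, with zero-point energy 23.9 kcal/mol: this reaction's correction comes to -2.5 kcal/mol. In the 113 reactions counted for this class the median correction is -2.7 kcal/mol, four in five from -3.0 kcal/mol to -2.5 kcal/mol. A margin of 0.3 kcal/mol around the electronic barrier less 2.7 kcal/mol took in at least four in five of these reactions: keep it for a further reaction. Here: 23.7 kcal/mol with the median correction, 23.9 kcal/mol by the calculation: 0.2 kcal/mol apart, inside the margin. With the geometries unchanged, a better level, ωB97M-V/def2-TZVP, gives this step an electronic barrier of 33.8 kcal/mol.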